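`C/[N+:4]([CH2-:8])=[CH:5]\C.C1CC1[C:1]#[CH:2]>>C[N:4]1[CH2:8][C:1](C2CC2)=[CH:2][C@@H:5]1C`

`C[N+:4](=[CH2:5])[CH2-:8].C1CC1[C:1]#[CH:2]>>C[N:4]1[CH2:5][CH:2]=[C:1](C2CC2)[CH2:8]1`

Taken from left to right as drawn, the one reaction is a 1,3-dipolar cycloaddition of an azomethine ylide to an alkyne and so is the other.

The methyl member and the hydrogen member take the same alkyne as one of the two molecules on the left-hand side: C1 carries the cyclopropyl ring, and C2 is the terminal carbon with its hydrogen atom. The other molecule on the left-hand side is, in each member, an azomethine ylide, drawn with a positive charge on N4, a negative charge on the methylene carbon C8, a double bond from N4 to C5, and a methyl group on N4. The right-hand side of each member is one neutral molecule, built on a five-membered ring of N4, C8, C1, C2 and C5. The C5-C2 and C8-C1 bonds are new in both reactions. The C5-N4 double bond drops to a single bond, and the C2-C1 triple bond is drawn as a double bond in the ring. No bond between two atoms is gone outright. The one group that is changed stands on C5: the methyl member has a methyl group there, and the hydrogen member has a hydrogen atom in its place. C5 is itself an atom whose bonds change, and the group is on it on both sides: on the left-hand side at the end of the double bond to N4, on the right-hand side on a ring carbon bonded to N4 and C2. In the methyl member's product, C5 is drawn as a stereocentre.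

Two reaction energies within 1.0 kcal/mol of each other are too close to call; otherwise the more negative one is named as the lower; the four numbers rest on the structures optimised in the gas phase; either member's reaction energy is a difference between the separate, relaxed molecules of the two sides: right-hand side less left-hand side; what is compared throughout is the electronic reaction energy at B3LYP-D3(BJ)/def2-SVP. For the reaction energy in the gas phase the calculation returns -88.3 kcal/mol for the methyl member and -85.1 kcal/mol for the hydrogen member, so that the methyl member lies 3.2 kcal/mol lower. Taken in a conductor-like polarizable continuum model of toluene, the reaction energy is -86.2 kcal/mol in the methyl member's case and -82.9 kcal/mol in the hydrogen member's: the methyl member is lower in reaction energy by 3.3 kcal/mol. Run the hydrogen member's reaction forwards and the methyl member's backwards, on paper: the energy of that exchange is the hydrogen member's reaction energy less the methyl member's. From the gas phase to the conductor-like model of toluene, +2.1 kcal/mol is the shift of the methyl member's reaction energy and +2.2 kcal/mol that of the hydrogen member's; that takes the difference from +3.2 kcal/mol to +3.3 kcal/mol: a change of 0.1 kcal/mol. From 374 reactions of this class 545 pairs were formed and counted: the median shift of a reaction energy is 2.3 kcal/mol in size, the median change of a difference 0.4 kcal/mol; eight in ten differences change by 0.8 kcal/mol or less; of 468 pairs with a lower member in the gas phase, that member is still the lower in the conductor-like model of toluene in 462, the other one in none, and the call is too close in 6; that count includes this pair. For a pair of the class that was not counted, the difference in the gas phase is kept as the estimate in the conductor-like model of toluene, with 0.8 kcal/mol either way covering eight cases out of ten; of the 468 ranked pairs the ranking survives in 462; for a single reaction energy the median shift is 2.3 kcal/mol, two times the difference's 0.4 kcal/mol or more; the accuracy of the continuum model is not what these counts test. This pair: a change of 0.1 kcal/mol in the difference, within the 0.8 kcal/mol that covers eight pairs in ten; the ranking is the same both times: the methyl member lies lower in the gas phase and in the conductor-like model of toluene.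

How often such an estimate holds was counted on some computed cases of the class; for further cases it may hold less often.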